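The bonds at stake in `c12c(c[n:8]cc1)oc(=O)n2C(=O)NCCCCc1ccccc1.c1(ccc(cc1)[CH2:2][Br:9])F>>c1cc(CCCCNC(n2c(oc3c[n+:8]([CH2:2]c4ccc(cc4)F)ccc23)=O)=O)ccc1.[Br-:9]` are N8-C2, which forms, and C2-Br9, which breaks. The change drawn is a displacement of halide from an alkyl halide by the ring nitrogen of a pyridine-type ring. The substrate carries a six-membered ring with one nitrogen, fused to a five-membered ring. That nitrogen is N8, and C2 is the methylene carbon of the fluorobenzyl bromide, bonded to Br9 and to the fluorinated ring. In the product N8 bears a formal positive charge and Br9 stands alone as bromide. How high is the barrier of this step? Does one number answer that, whichever kind of energy is used and wherever the count begins? The scale is gas-phase electronic energy, from the isolated molecules, where nothing else is named. OrbMol v2 (a neural network potential) supplied both energies and geometries. On this footing the isolated molecules face a barrier of 24.3 kcal/mol above the separated molecules, in electronic energy. The next question concerns the kind of energy. In the treatment of low modes after Grimme, the entropy of each vibration lies between that of a harmonic oscillator and that of a free rotor, closer to the rotor the softer the vibration, while zero-point energy and enthalpy stay harmonic. Free energy (Grimme's treatment of low modes, at 298 K and 1 atm) instead of electronic energy raises the barrier counted from the separated molecules by 14.1 kcal/mol. On that scale the isolated molecules face a barrier of 38.4 kcal/mol above the isolated molecules, in free energy. From where is the barrier counted, from the separate molecules or from a bound pair of the substrate and the fluorobenzyl bromide? The bound pair faces a barrier of 30.9 kcal/mol above the complex of the two partners, in electronic energy. From the partners' complex the electronic barrier is 6.6 kcal/mol higher than from the separate molecules. Its counterpart on the other scale is a barrier of 31.2 kcal/mol above the complex of the two partners, in free energy. The path was followed from a single initial conformer. The potential mimics ωB97M-V in def2-TZVPD.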